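`Clc1ccc([C:3]([C:1]2=[C:7]([CH3:5])CCC2)=[O:9])cc1>>Clc1ccc(/[C:3](=[C:1]2\CCC[C:7]2=[CH2:5])[OH:9])cc1`

`C1C[C:7]([CH3:5])=[C:1]([C:3](C2CC2)=[O:9])C1>>C1C[C:7](=[CH2:5])/[C:1](=[C:3](/C2CC2)[OH:9])C1`

As drawn, from left to right, either reaction is a [1,5] sigmatropic shift of hydrogen from a methyl group, cis to the carbonyl group, to the oxygen of an enone or enal, giving a dienol.

One group separates the two reactions: the substituent on the carbonyl carbon C3, a 4-chlorophenyl group in the 4-chlorophenyl member and a cyclopropyl group in the cyclopropyl member. All else in the two drawings is the same. Each reactant is a ketone built on a cyclopentene ring. The ring double bond C7-C1 joins C1, which bears the carbonyl carbon C3, to C7, which bears the methyl carbon C5. C3 is doubly bonded to the oxygen O9. In both members the H5-C5 bond breaks and the H5-O9 bond forms. In the same step C5-C7 rises to a double bond, C1-C3 rises to a double bond, C7-C1 drops to a single bond and C3-O9 drops to a single bond. The varied group is attached directly to C3, and its own bond to C3 is drawn single on both sides of each reaction. C3 is bonded to C1 and to O9, and O9 is the atom that takes up H5. Each product is a dienol: the five-membered carbocycle carries two neighbouring exocyclic double bonds, one from C7 to the methylene carbon C5 and one from C1 to C3, and C3 bears the hydroxyl group, made up of O9 and the former H5, beside the varied group.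

All barriers here are electronic energies in the gas phase; the two barriers have the same kind of zero: the reactant at its lowest located minimum; each structure is the one optimised at B3LYP-D3(BJ)/def2-SVP, whatever the level of its energy; which barrier is the lower is said only for gaps over 1.0 kcal/mol.

At B3LYP-D3(BJ)/def2-SVP the calculation gives 28.2 kcal/mol for the 4-chlorophenyl member and 29.6 kcal/mol for the cyclopropyl member: the 4-chlorophenyl member has the lower barrier, by 1.4 kcal/mol.

The barriers at B3LYP-D3(BJ)/def2-TZVP are 30.0 kcal/mol for the 4-chlorophenyl member and 30.9 kcal/mol for the cyclopropyl member; with 0.9 kcal/mol between the two, the barriers are too close to call.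

The barriers move by +1.8 kcal/mol for the 4-chlorophenyl member and by +1.3 kcal/mol for the cyclopropyl member between B3LYP-D3(BJ)/def2-SVP and B3LYP-D3(BJ)/def2-TZVP; the gap, the cyclopropyl member's barrier less the 4-chlorophenyl member's, goes from +1.4 kcal/mol to +0.9 kcal/mol: a move of 0.5 kcal/mol.

With 199 pairs of 138 reactions of this class counted, the median size of a barrier's move is 1.3 kcal/mol, that of a gap's move 0.2 kcal/mol; 0.5 kcal/mol or less is the move of eight gaps in ten; the order that is called at B3LYP-D3(BJ)/def2-SVP, in 77 pairs, stands at B3LYP-D3(BJ)/def2-TZVP in 59, is turned round in none and is too close to call in 18; this pair is among those counted.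

As for a further pair of this class, the estimate of the gap at B3LYP-D3(BJ)/def2-TZVP is the gap at B3LYP-D3(BJ)/def2-SVP, to within 0.5 kcal/mol in eight cases of ten; a barrier by itself moves by 1.3 kcal/mol in the median, at least twice as far as a gap (0.2 kcal/mol); how true either level is lies outside these numbers.

The gap of this pair moves by 0.5 kcal/mol, which lies within the 0.5 kcal/mol that covers eight cases of ten; the pair's order, called at B3LYP-D3(BJ)/def2-SVP, comes too close to call at B3LYP-D3(BJ)/def2-TZVP.

How often such an estimate holds was counted on some computed cases of the class; for further cases it may hold less often.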